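Which bonds have to be made and which broken in `O=c1o[cH:2][cH:5][cH:3][cH:7]1.C[Si](C)(C)O[CH:6]=[CH2:8]>>C[Si](C)(C)O[C@@H:6]1[C@@H:2]2OC(=O)[C@@H:7]([CH:3]=[CH:5]2)[CH2:8]1`? The step drawn here, read from left to right, is a Diels-Alder reaction of a 2-pyrone with an alkene. You have two new bonds to make, C7-C8 and C2-C6, and the drawing breaks none. What does each molecule bring? Take the pyrone: its six-membered ring holds one ring oxygen and one carbonyl carbon, and the other four ring atoms run C2, C5, C3, C7, each with one hydrogen. C2 is bonded to the ring oxygen and C7 to the carbonyl carbon, so these two are the ends of the carbon chain, drawn with double bonds C5-C2 and C7-C3. Now the alkene: C6 and C8 share a double bond, C6 carries one hydrogen and an oxygen bearing the trimethylsilyl group, and C8 is a methylene end. What happens to the double bonds? C5-C2, C7-C3 and C8-C6 each drop to a single bond, and C3-C5 rises to a double bond. What is new in the product? You now have a six-membered carbon ring, spanned between C2 and C7 by the lactone bridge of ring oxygen and carbonyl carbon. C6 is a ring carbon bearing the silyl ether oxygen, and C8 is a ring methylene. Both barriers count from the separated molecules, at B3LYP-D3(BJ)/def2-SVP, with geometries and harmonic frequencies of that level, as ideal gases at 298.15 K and 1 atm each; in this class two molecules meet at the saddle point. The Gibbs free energy of activation is the electronic barrier plus the changes in zero-point energy and thermal enthalpy, plus the entropy term, which is minus the temperature times the change in entropy. In electronic energy the barrier is 17.1 kcal/mol, in free energy 33.6 kcal/mol: this step's correction comes to +16.5 kcal/mol. Taken alone the entropy term amounts to +15.6 kcal/mol; joining two freely moving molecules into one unit at the saddle point trades translation and rotation for vibration. Counted over 180 of the class's steps, the correction has a median of +15.5 kcal/mol; the middle four fifths reach from +14.8 kcal/mol to +16.3 kcal/mol; the step told here lies over that range. To estimate a further step of this class, add 15.5 kcal/mol to its electronic barrier and expect to be within 0.8 kcal/mol, as for at least four in five counted steps. Here: 17.1 kcal/mol plus 15.5 kcal/mol makes 32.6 kcal/mol, against 33.6 kcal/mol computed: 1.0 kcal/mol apart, outside the margin.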